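The bonds to make and break, by label, are the ones in `C[C:1](=O)[C:5](=[O:6])[NH:4]O>>C[CH:1]=O.O[N:4]=[C:5]=[O:6]`. C1-H4 forms; N4-H4 and C5-C1 break. What is called its class here: steps of two public data sets, computed anew, whose bonds form, break and change in order between the same elements and in the same pattern as this one's.

Reading the left side slowly, for later me: one molecule goes in, an alpha-keto hydroxamic acid, and it has a short backbone. A methyl group sits on C1, and C1 is a ketone carbon with its own doubly bonded oxygen. C1 is joined directly to C5, so the two carbonyl carbons are neighbours. C5 is the amide carbon: it carries O6 as its carbonyl oxygen and N4 as its nitrogen. N4 has three neighbours as drawn, namely C5, H4 and a hydroxyl oxygen. Neither side carries a formal charge anywhere.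

Now the changes. H4 is the hydrogen on N4, and it ends up on C1, so N4-H4 is lost and C1-H4 is the new bond. C5-C1 is the link between the two carbonyl carbons, and once it breaks the single molecule has become two. N4-C5 rises to a double bond. C5-O6 is drawn double on both sides. The methyl group, the ketone oxygen and the hydroxyl group stay on the atoms that carried them.

New on the right: C1 now bears the former H4 in place of C5, which makes that fragment acetaldehyde, and C5 now stands between two double bonds, to N4 and to O6, in an isocyanate whose nitrogen bears the hydroxyl group.

At the saddle point, four of the five named atoms form a ring: C1, H4, N4 and C5. O6 stands outside that ring, at the end of C5-O6, which is among the bonds that change.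

On geometries from B3LYP-D3(BJ)/def2-SVP throughout: electronic energies in the gas phase, with barriers from the minimum at the reactant end of the path. At M06-2X/def2-TZVP this step's barrier is 87.5 kcal/mol, at ωB97M-V/def2-TZVP 86.6 kcal/mol: a move by -0.9 kcal/mol. For that change the class's median is -0.5 kcal/mol over 175 steps computed alike; eight of ten lie between -2.0 kcal/mol and +0.7 kcal/mol; this step lies inside that span. Between M06-2X/def2-TZVP and ωB97M-V/def2-TZVP the class's median move is small, -0.5 kcal/mol: on a next step of this class computed alike it is the allowance that counts: 1.5 kcal/mol around the barrier at M06-2X/def2-TZVP with the median added, as in eight of ten or more of these steps. For this step the sum is 87.0 kcal/mol and the barrier at ωB97M-V/def2-TZVP 86.6 kcal/mol: 0.4 kcal/mol apart, within the allowance; without the median added the miss is 0.9 kcal/mol; this step is itself among the 175 steps counted.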